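`C[B:4](C)[C@H:5]1[CH:6]=[CH:9][CH:2]=[C:1]1C1CC1>>C[B:4](C)[C@@H:6]1[CH:5]=[C:1](C2CC2)[CH:2]=[CH:9]1`

`C[B:4](C)[C@H:5]1[CH:6]=[CH:9][CH:2]=[C:1]1CC#N>>C[B:4](C)[C@@H:6]1[CH:5]=[C:1](CC#N)[CH:2]=[CH:9]1`

Read from left to right, both reactions drawn here are of one class: each is a [1,5]-sigmatropic shift of a boryl group around a cyclopentadiene ring.

Same in both: a five-membered carbon ring, running C5, C6, C9, C2, C1, and a boron atom, B4, carrying two methyl groups. In the reactants of the cyclopropyl member and the cyanomethyl member alike, C5 is the saturated ring carbon, holding B4 and one hydrogen. The ring double bonds are C6-C9 and C2-C1, joined by the single bond C9-C2. B4-C6 forms and B4-C5 breaks, taking the boron to the neighbouring ring carbon. Around the ring, C5-C1 and C9-C2 each rise to a double bond, while C6-C9 and C2-C1 each drop to a single bond.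

The one group that is changed sits on C1: a cyclopropyl ring in the cyclopropyl member, a cyano group on a methylene carbon in the cyanomethyl member. C1 makes and breaks no bond to boron. It is the ring atom next to C5, the carbon B4 departs from. Each product is a cyclopentadiene isomeric with its reactant, with C6 as the saturated carbon, holding B4 and one hydrogen, and C5 standing between it and the substituted C1.

Each structure is optimised at B3LYP-D3(BJ)/def2-SVP, and the harmonic frequencies are computed on it at the same level; a gap is called only where it is larger than 1.0 kcal/mol; the barriers are given at B3LYP-D3(BJ)/def2-SVP, in the gas phase, all of them; either member's barrier starts from the reactant at its lowest located minimum; a free energy here means 298.15 K and an ideal gas at 1 atm for every molecule.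

In electronic energy the barrier is 3.6 kcal/mol for the cyclopropyl member and 5.6 kcal/mol for the cyanomethyl member; the cyclopropyl member's is the lower by 2.0 kcal/mol.

The cyclopropyl member comes to a barrier of 4.2 kcal/mol in free energy, the cyanomethyl member to one of 5.9 kcal/mol; between the two lies a gap of 1.7 kcal/mol, the cyclopropyl member being the lower.

The cyclopropyl member's barrier moves by +0.6 kcal/mol from electronic energy to free energy, the cyanomethyl member's by +0.3 kcal/mol; taken as the cyanomethyl member's barrier less the cyclopropyl member's, the gap is +2.0 kcal/mol in electronic energy and +1.7 kcal/mol in free energy, a move of 0.3 kcal/mol.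

With 71 pairs of 53 reactions of this class counted, barriers move by 0.6 kcal/mol in the median, gaps by 0.3 kcal/mol, each taken without its sign; in eight of ten pairs the gap moves by 0.7 kcal/mol at most; the order that is called in electronic energy, in 45 pairs, stands in free energy in 36, is turned round in none and is too close to call in 9; this pair is among those counted.

With a further pair of the class in view, the estimate of the gap in free energy is the gap in electronic energy, to within 0.7 kcal/mol in eight cases of ten; a single barrier is another matter: its median move, 0.6 kcal/mol, is at least twice the gap's, 0.3 kcal/mol; these numbers are on the change of the kind of energy alone, not on how true the harmonic treatment is.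

With 0.3 kcal/mol, the move of this pair's gap lies within the allowance of 0.7 kcal/mol; and the order stands: the lower barrier is the cyclopropyl member's in electronic energy and in free energy.

How often such an estimate holds was counted on some computed cases of the class; for further cases it may hold less often.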